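The reactant `O=[CH:8][NH:7][C:2](=O)[OH:5]` carries two acyl groups on one nitrogen. N7 bears a hydrogen, the formyl carbon C8 on one side and the carboxyl carbon C2 on the other. C8 holds a hydrogen and a carbonyl oxygen; C2 holds a carbonyl oxygen and the hydroxyl oxygen O5. The products are `O=[CH:8][OH:5]` and `[NH:7]=[C:2]=O`. Reading the labels across the reaction, C8-O5 forms, N7-C8 breaks and C2-O5 breaks. The atoms O5, C2, N7 and C8 make up a ring of four atoms in the transition state, so the formyl group passes from nitrogen to the hydroxyl oxygen while the remainder leaves as the second product.

The forecaster pictured the step as an attack of O5 on the formyl carbon inside a small ring. It reasoned that the geometric constraint of this ring should outweigh everything else in setting the barrier, and its estimate of the height was made on that ground. On the sequence, the forecaster argued that attack on a carbonyl carbon should run ahead of the departure of the leaving group, so that C8-O5 would change before N7-C8. The forecaster thought that splitting one molecule into two should cost electronic energy, and it reasoned that this cost and the bond-forming start would put the transition state late. The forecaster held that staggered bond changes should give a path in two stages over one saddle point.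

Two conventions are needed for what comes next. On the energies: unless something else is named, an energy here is an electronic energy at B3LYP-D3(BJ)/def2-SVP in the gas phase, and a barrier is counted from the minimum at the reactant end of the path. On the bonds: bond orders are Wiberg bond orders in the IAO basis.

The place to look on the way up is the four-atom ring, with the contact between O5 and the formyl carbon and the two bonds that are to be given up. The calculation gives this situation partway along: 49% into the stretch of the path in which the bonds change, the electronic energy at B3LYP-D3(BJ)/def2-SVP in the gas phase stands at 46.2 kcal/mol above the minimum at the reactant end of the path; C8-O5 is 1.88 Å long (bond order 0.27), N7-C8 is 1.59 Å long (0.79), C2-O5 is 1.49 Å long (0.80).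

How high is the top of the path? The calculation gives a barrier of 61.6 kcal/mol in electronic energy above the minimum at the reactant end of the path at B3LYP-D3(BJ)/def2-SVP in the gas phase. An energy on the same geometries gives a barrier of 61.0 kcal/mol in electronic energy above the minimum at the reactant end of the path at ωB97M-V/def2-TZVP//B3LYP-D3(BJ)/def2-SVP in the gas phase. On the height, the blind forecast of 38.0 kcal/mol for the barrier in electronic energy above the minimum at the reactant end of the path at B3LYP-D3(BJ)/def2-SVP in the gas phase came out 23.6 kcal/mol too low.

Where along the bond changes does that top lie? On this point, the blind forecast that the transition state would be late does not hold: judged by how far the bond changes have come, the transition state is central.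

The next question is how the three bond changes are arranged relative to one another. For the two bonds that are given up, the calculation finds that along the path N7-C8 and C2-O5 change together. For the new bond against the amide bond, the blind forecast that C8-O5 would change before N7-C8 along the path stays open: the calculation does not settle it. As to the overall form of the path, the forecast that the path would run in two stages holds: the path runs in two stages through a single transition state, with no minimum between them.

What remains is the product end, where the two fragments and the distances between them are the thing to inspect: 99% into the stretch of the path in which the bonds change, the electronic energy at B3LYP-D3(BJ)/def2-SVP in the gas phase stands at 29.3 kcal/mol above the minimum at the reactant end of the path; C8-O5 is 1.35 Å long (bond order 1.06), N7-C8 is 2.37 Å long (0.05), C2-O5 is 2.41 Å long (0.02).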